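`C[C:4]1=[CH:9]CC[CH:2]=[CH:7]1.[CH2:3]=[O:6]`

What has to be made and broken at C2-C3, C9-O6 and C3-O6 in `C[C:4]1=[CH:9]CC[CH:2]=[CH:7]1.[CH2:3]=[O:6]>>C[C:4]1=[CH:7][C@@H:2]2CC[C@H:9]1[O:6][CH2:3]2`?

The step drawn here, read from left to right, is a hetero-Diels-Alder reaction of a diene with a heterodienophile.

Which molecules stand on each side? On the left stands a six-membered carbon ring with two double bonds, one between C4 and C9 and one between C2 and C7, and a methyl group on C4. Beside it stands formaldehyde, with C3 doubly bonded to O6. On the right stands one molecule, a bridged bicycle with an oxygen atom in one bridge.

Which bonds change? C2-C3 forms, and C9-O6 forms. C3-O6 drops to a single bond. C2-C7 drops to a single bond, C4-C9 drops to a single bond, and C7-C4 rises to a double bond.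

What sits at the reacting atoms? C2 and C9 each carry one hydrogen and a ring methylene group, C3 carries two hydrogens, and O6 carries none. In the product, C2 and C9 are the bridgeheads, both drawn with a defined configuration. They are linked by the two methylene groups, by C7 and C4, and by C3 and O6.

Only the level of the energy changes: the geometries are those of B3LYP-D3(BJ)/def2-SVP; all energies are electronic energies in the gas phase; by reaction energy is meant the difference between the separate, relaxed molecules of the two sides.

The reaction energy of this step is -24.1 kcal/mol at B3LYP-D3(BJ)/def2-SVP, -17.8 kcal/mol at B3LYP-D3(BJ)/def2-TZVP: a shift of +6.3 kcal/mol.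

Over 648 counted steps of this class, the shift has a median of +6.6 kcal/mol, eight of ten from +4.2 kcal/mol to +7.8 kcal/mol; this step is among those counted and lies inside that span.

With a further step of this class in hand, its reaction energy at B3LYP-D3(BJ)/def2-SVP plus 6.6 kcal/mol stands for the one at B3LYP-D3(BJ)/def2-TZVP, allowing 2.4 kcal/mol (how far the span above reaches from its median); the margin is on the shift between the two levels alone, not on how accurate either level is.

Applied to this step, the rule turns -24.1 kcal/mol into -17.5 kcal/mol (plus 6.6 kcal/mol); the value computed at B3LYP-D3(BJ)/def2-TZVP is -17.8 kcal/mol; the difference, 0.3 kcal/mol, is inside the margin. This step's reaction energy is better taken from ωB97M-V/def2-TZVP, which on the same geometries gives -25.4 kcal/mol.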